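The methyl member: `C[N+:3](=[CH2:7])[C-:4](C#N)[C:6](C)=[O:2]>>C[N:3]1[CH2:7][O:2][C:6](C)=[C:4]1C#N`. The hydrogen member: `C[N+:3](=[CH2:7])[C-:4](C#N)[CH:6]=[O:2]>>C[N:3]1[CH2:7][O:2][CH:6]=[C:4]1C#N`. Taken from left to right as drawn, each of the two reactions is a ring closure of an acyl azomethine ylide to a 4-oxazoline.

Both members have the same chain of reacting atoms: C7, N3, C4, C6, O2. On the left-hand side this chain is open. N3 carries the positive charge and a double bond to the methylene carbon C7, C4 carries the negative charge and the cyano group, and C6 is a carbonyl carbon with a double bond to O2. On the right-hand side the same atoms make up a five-membered ring with no formal charges. The bond that is new is C7-O2. No pair of bonded atoms comes apart. N3-C7 drops to a single bond, C6-O2 drops to a single bond, and C4-C6 rises to a double bond. The one group changed is on C6: a methyl group in the methyl member, a hydrogen in the hydrogen member. It stands directly on an atom whose bonds change, on the carbonyl carbon on the left and, on the right, on the ring carbon bonded to O2 and C4.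

The four numbers rest on the structures optimised at B3LYP-D3(BJ)/def2-SVP, on which the harmonic frequencies are computed at the same level; only the kind of energy changes; level and medium stay B3LYP-D3(BJ)/def2-SVP and the gas phase; lower means further towards the negative; at 1.0 kcal/mol or less apart, two reaction energies are too close to call; either member's reaction energy is a difference between the reactant and the product, each at its lowest located minimum: right-hand side less left-hand side; each free energy is that of ideal gases at 1 atm and 298.15 K. In electronic energy, -3.0 kcal/mol is computed as the reaction energy of the methyl member, -0.3 kcal/mol as that of the hydrogen member; the difference comes to 2.7 kcal/mol, and the lower value belongs to the methyl member. The reaction energies in free energy are -1.1 kcal/mol (the methyl member) and 1.2 kcal/mol (the hydrogen member); the two differ by 2.3 kcal/mol, with the methyl member the lower. The difference, the hydrogen member's reaction energy less the methyl member's, is itself a reaction energy: that of a formal exchange, the hydrogen member's reaction run forwards and the methyl member's run backwards. On going from electronic energy to free energy the reaction energy of the methyl member shifts by +1.9 kcal/mol, the one of the hydrogen member by +1.5 kcal/mol; the difference was +2.7 kcal/mol and becomes +2.3 kcal/mol: a change of 0.4 kcal/mol. The count for this class covers 30 pairs built from 33 reactions: by size, reaction energies shift by 1.3 kcal/mol in the median and differences change by 0.2 kcal/mol; eight in ten differences change by no more than 0.6 kcal/mol; ranking is possible in electronic energy for 23 pairs: in free energy the ranking comes out the same in 22, opposite in none, too close to call in 1; this pair is one of the pairs counted for the class. For one more pair from the class, carry the difference in electronic energy over unchanged; eight times out of ten the difference in free energy lies within 0.6 kcal/mol of that; the ranking is kept in 22 of 23 ranked pairs; single reaction energies are shifted at least twice as much, 1.3 kcal/mol against 0.2 kcal/mol in the median; whether the harmonic treatment is right in itself, these counts do not say. Held against that rule, this pair's difference changes by 0.4 kcal/mol, within the rule's 0.6 kcal/mol; and the methyl member keeps the lower reaction energy from electronic energy to free energy.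

How often such an estimate holds was counted on some computed cases of the class; for further cases it may hold less often.

With the geometries unchanged, a better level, ωB97M-V/def2-TZVP, gives electronic reaction energies of -9.5 kcal/mol for the methyl member and -7.3 kcal/mol for the hydrogen member. In free energy that makes -5.8 kcal/mol for the hydrogen member, which is downhill, not uphill.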